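`c1ccc(Nc2nc3ccccc3[c:5]([NH:4][C:3](c3ccc[o:2]3)=[O:1])[cH:6]2)cc1`

You asked what moves in this molecule, and the answer begins with what stays: on both sides of the step the furan ring sits on the carbonyl carbon C3, the quinoline ring sits on N4 through C5, and the phenyl ring sits on its bridging nitrogen. Here is the molecule: `c1ccc(Nc2nc3ccccc3[c:5]([NH:4][C:3](c3ccc[o:2]3)=[O:1])[cH:6]2)cc1`. The moving part is C3-N4, the link from the carbonyl carbon to the amide nitrogen, and H4 and C5 ride on its nitrogen end. No bond forms or breaks: this is a rotation about the bond from carbon to nitrogen of an N-aryl amide. C5 and H4 trade places: C5 is on the side of O1 before the turn, H4 after the turn. Both geometries and energies rest on OrbMol v2 (a neural network potential).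

A forecaster had the kind of step, the drawing and a short note on the start, and no number to go on. It reasoned that at the start the ring on C5 lay on the side of O1, away from the furan, where it could stay in the amide plane with help from a weak contact between O1 and the hydrogen on C6, while O2 could sit near H4 for a small electrostatic gain. After the turn, it judged, the ring was pushed towards the furan and had to twist out of the amide plane, partly against its neighbouring ring hydrogen on the fused side, giving up conjugation and those contacts, and it placed the end above the start. The barrier, it thought, came mainly from breaking the overlap between the nitrogen lone pair and the carbonyl. That overlap seemed already weakened, for the lone pair also leaked into the electron-poor quinoline and the furan donated into the carbonyl in competition with nitrogen, which put the barrier under that of a simple alkyl amide. In the gas phase, it added, nothing extra stabilised the polar planar form. At the saddle point it pictured the lone pair perpendicular to the carbonyl system, with C3-N4 losing its partial double bond character and stretching.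

Here is what the calculation found. Barriers count from the starting minimum, in gas-phase electronic energy. The calculation shows a climb of 15.5 kcal/mol to the saddle point. One starting conformer stands behind the barrier. The forecast of 15.0 kcal/mol for the barrier ended up 0.5 kcal/mol too low. The end lies 4.8 kcal/mol above the start. On the end minus the start the forecaster said 4.0 kcal/mol, which is 0.8 kcal/mol too low. That leaves 10.7 kcal/mol for the reverse step. Just one of the two paths over the top was calculated.

Read the torsions next. The torsion angle O1-C3-N4-H4 is about 180° before the turn, 76° in the transition structure and about 10° after the turn. At the saddle point the torsion O1-C3-N4-C5 comes to -64°; it is about 0° before the turn and about -150° after the turn. At the saddle point C5 and H4 straddle the carbonyl plane and lean toward O1. Then read the bonds. C3-N4 runs from 1.37 Å before the turn to 1.44 Å in the transition structure and to 1.38 Å after the turn. The forecast of 1.44 Å for the axis at the transition state met the computed value. C3-O1 runs from 1.21 Å before the turn to 1.20 Å in the transition state and to 1.21 Å after the turn. Check the shape at the nitrogen too. The total of the bond angles around N4 reads about 350° at the transition state, against 360° before the turn and 356° after the turn. The ring on C5 has its own story. The departure from flat about N4-C5 moves from about 15° through about 25° at the saddle point to about 20°. Last, look to the furan. H4···O2 moves from 2.2 Å before the turn to 3.3 Å in the transition structure and to 3.8 Å after the turn. A word on the source of these values. OrbMol v2 mimics ωB97M-V with def2-TZVPD.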